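`[CH:3]#[N+:6][NH-:5].COC(OC)[C:4]#[CH:1]>>COC(OC)[c:4]1[cH:3][n:6][nH:5][cH:1]1`

`[CH:3]#[N+:6][NH-:5].Fc1c(F)c(F)c([C:4]#[CH:1])c(F)c1F>>Fc1c(F)c(F)c(-[c:4]2[cH:3][n:6][nH:5][cH:1]2)c(F)c1F`

As drawn, from left to right, either reaction is a 1,3-dipolar cycloaddition of a nitrile imine to an alkyne.

Both members share one dipole, the parent nitrile imine: C3 carries one hydrogen and is triply bonded to N6, N6 carries a formal positive charge and is singly bonded to N5, and N5 carries one hydrogen and a formal negative charge. Both members also share the alkyne unit, in which C1 is the terminal carbon with one hydrogen and C4 is the internal carbon. Two bonds form in either reaction, C3-C4 and N5-C1, and none breaks. The three atoms of the dipole and the two alkyne carbons close a five-membered ring with the sequence C4, C3, N6, N5, C1. C3-N6 and C4-C1, triple bonds in the reactants, are bonds of that ring in the products, and the formal charges are gone. The one change between the reactions is the group on C4. C4 is itself an atom of the new bond C3-C4: the group stands directly on a reacting atom. In the dimethoxymethyl member it is a carbon bearing one hydrogen and two methoxy groups, joined to C4 through that carbon. In the pentafluorophenyl member it is a six-membered carbon ring bearing five fluorine atoms, joined to C4 through its sixth ring carbon. Each product is a neutral pyrazole with hydrogens on N5, C3 and C1, and with the group of its member on C4.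

Either member's barrier starts from the separated molecules; the barriers are given at B3LYP-D3(BJ)/def2-SVP, in the gas phase, all of them; a gap is called only where it is larger than 1.0 kcal/mol; both kinds of energy rest on the geometries computed at B3LYP-D3(BJ)/def2-SVP, and the harmonic frequencies are computed there too; for the free energies every molecule counts as an ideal gas at 1 atm and 298.15 K; at the saddle point the two molecules move as one: of two molecules' translation and rotation only one molecule's is left, and the free energy counts that loss where the electronic energy does not.

The dimethoxymethyl member's barrier stands at 3.6 kcal/mol and the pentafluorophenyl member's at 5.2 kcal/mol in electronic energy; the dimethoxymethyl member's is the lower by 1.6 kcal/mol.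

For the dimethoxymethyl member the barrier in free energy is 16.0 kcal/mol, for the pentafluorophenyl member it is 17.3 kcal/mol; between the two lies a gap of 1.3 kcal/mol, the dimethoxymethyl member being the lower.

The barriers move by +12.4 kcal/mol for the dimethoxymethyl member and by +12.1 kcal/mol for the pentafluorophenyl member between electronic energy and free energy; the pentafluorophenyl member's barrier less the dimethoxymethyl member's makes a gap of +1.6 kcal/mol before the change and of +1.3 kcal/mol after, a move of 0.3 kcal/mol.

Taking the counted pairs of the class together, 107 pairs of 111 reactions, the same change of the kind of energy moves a barrier by 12.0 kcal/mol in the median and a pair's gap by 0.4 kcal/mol, sizes without sign; eight of ten gaps move by 0.8 kcal/mol or less; of the 50 pairs whose gap is called in electronic energy, the order in free energy is the same in 39, the reverse in none and too close to call in 11; the class's count takes in this pair too.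

As for a further pair of this class, the estimate of the gap in free energy is the gap in electronic energy, to within 0.8 kcal/mol in eight cases of ten; against a gap's 0.4 kcal/mol, a barrier's own median move is 12.0 kcal/mol: twice as much or more; the 0.8 kcal/mol comes from the spread of the gaps' moves and says nothing of the error of the harmonic treatment.

Worked on this pair: a move of 0.3 kcal/mol, within the allowance of 0.8 kcal/mol; the pair's order holds: the dimethoxymethyl member has the lower barrier in electronic energy and in free energy.

How often such an estimate holds was counted on some computed cases of the class; for further cases it may hold less often.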